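Picture yourself handed only the two drawings, `C=[CH:3][CH:9](N)[C:1](N)=[O:4]` and `C=[CH:3][O:4]/[C:1](N)=[CH:9]/N`, and asked what the step costs. The forecaster thought at once of a shift of the vinyl carbon from carbon to oxygen. Read the structures with me. In the reactant C3, the inner carbon of the vinyl group, is bonded to C9, and C9 carries an amino group and the amide carbon C1. In the product C3 is bonded to the amide oxygen O4. So C3-O4 forms and C9-C3 breaks. C9-C1 rises to a double bond, and C1-O4 drops to a single bond. The terminal methylene end of the vinyl group takes no part in any of these changes.

What did that suggest? The forecaster reasoned that the migration would have to pass through a narrow four-centre arrangement, and it reasoned that such a shift should have no cheap route. The forecaster argued that the amino and amide groups around C9 should stabilise that centre once its bond to C3 loosens, so the cleaving bond was expected to be weaker than an ordinary single bond between carbons. In the forecaster's view these substituents would help but would not rescue the step, and the barrier guessed was set with that in mind. For the geometry the forecaster pictured a bridged saddle point in which both partial bonds would be stretched beyond normal values. The forecaster judged that the two bonds would be stretched to a comparable degree, so it concluded that the transition state should be central.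

Now to the optimised structures. At the saddle point the reacting atoms C3, C9, C1 and O4 close a ring of four. How long is the new bond there? The optimised saddle point has a C3-O4 distance of 1.65 Å at the transition state, on the way to a C3-O4 distance of 1.37 Å at the product end of the path. For this bond, the blind forecast of 2.00 Å for C3-O4 at the transition state was 0.35 Å too long. And the bond that is given up? It starts from a C9-C3 distance of 1.52 Å at the reactant end of the path, and the saddle point shows a C9-C3 distance of 2.03 Å at the transition state. The forecast of 2.10 Å for C9-C3 was 0.07 Å too long, which counts as a hit.

How far have the bonds come? A word on terms: by bond order is meant the Wiberg bond order in the IAO basis, by charge the IAO charge, at B3LYP-D3(BJ)/def2-SVP. On that count C3-O4 has covered 60% of the way to its product bond order at the transition state, and C9-C3 has covered 58% of the way to its product bond order. You can add that the two forming and breaking bonds have made 59% of their change in bond order on average, and that along the path the bonds change in one stage. As to where the saddle point lies, the blind forecast that the transition state would be central holds: the saddle point is central.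

That leaves the height. You need the convention once: barriers are counted from the minimum at the reactant end of the path; unless something else is named they are given in electronic energy, in the gas phase, at M06-2X/def2-TZVP//B3LYP-D3(BJ)/def2-SVP. The calculation finds a barrier in electronic energy above the minimum at the reactant end of the path at M06-2X/def2-TZVP//B3LYP-D3(BJ)/def2-SVP in the gas phase that comes to 86.2 kcal/mol. Against that number, the blind forecast of 48.0 kcal/mol for the barrier in electronic energy above the minimum at the reactant end of the path at M06-2X/def2-TZVP//B3LYP-D3(BJ)/def2-SVP in the gas phase was 38.2 kcal/mol too low.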